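The acetoxymethyl member, then the nitro member: `CC(=O)OC[c:3]1[c:11]([O:7][CH2:4][CH:2]=[CH2:9])cc[cH:1][cH:5]1>>CC(=O)OC[C@@:3]1([CH2:9][CH:2]=[CH2:4])[C:11](=[O:7])C=C[CH:1]=[CH:5]1` and `O=[N+]([O-])[c:3]1[c:11]([O:7][CH2:4][CH:2]=[CH2:9])cc[cH:1][cH:5]1>>O=[N+]([O-])[C@:3]1([CH2:9][CH:2]=[CH2:4])[C:11](=[O:7])C=C[CH:1]=[CH:5]1`.

Taken from left to right as drawn, each of the two reactions is a Claisen-type [3,3]-sigmatropic rearrangement of an allyl vinyl or allyl aryl ether, sulfide or amine.

Same in both reactions: the left-hand side is a benzene ring with an allyl ether on C11, the chain running O7, C4, C2, C9, with C9 the terminal methylene of the carbon-carbon double bond. The right-hand side of each is a six-membered ring ketone, a cyclohexadienone, with one saturated ring carbon. In it, C11 is the carbonyl carbon, O7 the carbonyl oxygen, and C3 the saturated ring carbon, bonded to C11. The allyl chain is bound to C3 through C9, and C4 is now its terminal methylene.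

New on the right-hand side: C3-C9 forms. Gone from it: O7-C4 breaks. C11-O7 rises to a double bond, and C4-C2 rises to a double bond. C2-C9 drops to a single bond, C3-C11 drops to a single bond, and C5-C3 drops to a single bond, while C1-C5 rises to a double bond.

The one group that is changed stands on C3. In the acetoxymethyl member, C3 carries a methylene whose oxygen is bound to an acetyl group; in the nitro member, C3 carries the nitro group through its nitrogen. On both sides of both reactions, that group is bonded directly to C3, an atom whose bonds change.

Either member's reaction energy is a difference between the reactant and the product, each at its lowest located minimum: right-hand side less left-hand side; lower means more negative or less positive, and a lower member is named only where the two differ by more than 1.0 kcal/mol; the reaction energies compared are electronic ones, for the gas phase; at neither level is a structure relaxed again: reactants and products stand as optimised at B3LYP-D3(BJ)/def2-SVP.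

Taken at M06-2X/def2-TZVP, the reaction energy is 12.1 kcal/mol in the acetoxymethyl member's case and 11.5 kcal/mol in the nitro member's, 0.6 kcal/mol from each other: no lower member is named.

The reaction energies at ωB97M-V/def2-TZVP are 9.3 kcal/mol (the acetoxymethyl member) and 8.0 kcal/mol (the nitro member): the nitro member is lower in reaction energy by 1.3 kcal/mol.

Subtracting the acetoxymethyl member's reaction energy from the nitro member's gives the energy of a formal exchange: the nitro member's reaction forwards, the acetoxymethyl member's backwards.

The shifts from M06-2X/def2-TZVP to ωB97M-V/def2-TZVP are -2.8 kcal/mol (the acetoxymethyl member) and -3.5 kcal/mol (the nitro member); with its sign, the difference is -0.6 kcal/mol before and -1.3 kcal/mol after the change, 0.7 kcal/mol apart.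

For this class the count runs over 1,459 pairs, which draw on 1,490 reactions: by size, reaction energies shift by 2.6 kcal/mol in the median and differences change by 0.3 kcal/mol; eight in ten differences change by no more than 0.5 kcal/mol; of 1,037 pairs with a lower member at M06-2X/def2-TZVP, that member is still the lower at ωB97M-V/def2-TZVP in 982, the other one in none, and the call is too close in 55; the pairs counted for the class include this pair.

If a further pair from the class is to be judged, take the difference at ωB97M-V/def2-TZVP to be its value at M06-2X/def2-TZVP: within 0.5 kcal/mol of that value eight times out of ten; of the 1,037 ranked pairs the ranking survives in 982; one reaction energy alone shifts by 2.6 kcal/mol in the median, at least double the 0.3 kcal/mol of a difference; the counts compare one setting with the other and give no verdict on either level.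

Carried over unchanged, this pair's difference would be off by 0.7 kcal/mol, outside the 0.5 kcal/mol allowed; the call is too close at M06-2X/def2-TZVP; at ωB97M-V/def2-TZVP the lower reaction energy belongs to the nitro member.

How often such an estimate holds was counted on some computed cases of the class; for further cases it may hold less often.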